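I start with what the forecaster could see. It had the drawn structures, the list of bonds that change, the chair shape that was asked about, and the level and medium. It had no number from the calculation.

The reactant is `C/[CH:5]=[CH:9]/[CH2:7][O:3]/[CH:8]=[CH:4]/[N+](=O)[O-]`. I walk along it. C5 and C9 share a double bond, and C5 carries the methyl group. C9 is joined to the methylene carbon C7. C7 hangs on the ether oxygen O3. O3 is joined to C8, C8 is doubly bonded to C4, and C4 carries the nitro group. The product is `C[C@@H:5]([CH:9]=[CH2:7])[C@@H:4]([N+](=O)[O-])[CH:8]=[O:3]`. I compare the two drawings. C4-C5 forms. O3-C7 breaks. C8-O3 rises to a double bond, and so an aldehyde appears. C7-C9 rises to a double bond. C4-C8 drops to a single bond. C9-C5 drops to a single bond. The six reacting atoms form a ring at the saddle point, and the shape is a chair.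

Now the forecast. The forecaster reasoned that the nitro group on C4 would pull electron density toward that carbon. It reasoned that this pull should steady negative character growing on C4 while the carbon-oxygen bond loosens. The forecaster concluded that the barrier should therefore come out below that of a parent ether without substituents. The methyl group on C5 was expected to count for little electronically. On geometry, the forecaster pictured the carbon-oxygen bond as clearly stretched while the new carbon-carbon bond would still be long. It thought that the nitro group would sharpen this difference. The forecaster judged that both bonds would stand near the middle of their change in bond order, so it expected a central transition state.

I turn to the calculation, and geometry comes before energy. I commit to the forming bond as my opening question. The optimised saddle point has C4-C5 measuring 2.43 Å at the transition state. The forecast of 2.20 Å for C4-C5 was 0.23 Å too short. For scale I note C4-C5 measuring 1.55 Å at the product end of the path.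

Next I look at the ether bond. It starts with O3-C7 measuring 1.45 Å at the reactant end of the path. At the top of the path I find O3-C7 measuring 2.04 Å at the transition state. On this distance, the forecast of 1.95 Å for O3-C7 was 0.09 Å too short, which counts as a hit.

The vibration at the saddle point comes next. There is a single imaginary frequency of 342i cm-1. Within that mode, O3-C7 makes up 59% of the stretching of the two forming and breaking bonds in the imaginary mode.

Now I need an energy, and I fix the convention: the level is ωB97M-V/def2-TZVP//B3LYP-D3(BJ)/def2-SVP in the gas phase and the energies are given in electronic energy, unless something else is named; a barrier is counted from the minimum at the reactant end of the path. The climb from the reactant comes out as a barrier in electronic energy above the minimum at the reactant end of the path at ωB97M-V/def2-TZVP//B3LYP-D3(BJ)/def2-SVP in the gas phase that comes to 30.5 kcal/mol. The blind forecast of 22.0 kcal/mol for the barrier in electronic energy above the minimum at the reactant end of the path at ωB97M-V/def2-TZVP//B3LYP-D3(BJ)/def2-SVP in the gas phase was 8.5 kcal/mol too low. The other side of the hill gives a reaction energy in electronic energy between the minima at the two ends of the path at ωB97M-V/def2-TZVP//B3LYP-D3(BJ)/def2-SVP in the gas phase that comes to -12.3 kcal/mol.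

What remains is the place of the saddle point along the change. I need bond orders for that, and a word on what they mean here: the bond orders are of Wiberg's kind, in the IAO basis and the charges are IAO charges, at B3LYP-D3(BJ)/def2-SVP. The two bonds show a bond order of 0.25 for C4-C5 at the transition state and a bond order of 0.33 for O3-C7. Counted as progress, C4-C5 has covered 26% of the way to its product bond order, and O3-C7 has covered 64% of the way to its product bond order. So C4-C5 is less far along than the forecaster guessed when it put both bonds near the middle. On average the two forming and breaking bonds stand at 45% of their change in bond order. As for the look of the transition state, the blind forecast that the transition state would be central holds: this is a central transition state.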